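`O=S(=O)(c1ccccc1)[N:2]=[N+:9]=[N-:4].C/[CH:3]=[CH:1]\[N+](=O)[O-]`

The ring of atoms where the bonds change, noted for my later self: five of them, N2, N9 and N4 from the azide plus C3 and C1 from the alkene, in this reaction: `O=S(=O)(c1ccccc1)[N:2]=[N+:9]=[N-:4].C/[CH:3]=[CH:1]\[N+](=O)[O-]>>C[C@@H:3]1[N:2](S(=O)(=O)c2ccccc2)[N:9]=[N:4][C@@H:1]1[N+](=O)[O-]`. The step drawn here, read from left to right, is a 1,3-dipolar cycloaddition of an azide to an alkene.

The left side has two molecules. One is benzenesulfonyl azide, `O=S(=O)(c1ccccc1)[N:2]=[N+:9]=[N-:4]`: a chain of three nitrogens, with N2 on the sulfur of the sulfonyl group, N9 in the middle with a formal plus charge, and N4 at the free end with a formal minus charge. The other is the nitroalkene, `C/[CH:3]=[CH:1]\[N+](=O)[O-]`. C3 carries the methyl group, C1 carries the nitro group, and the drawing puts these two groups on the same side of the double bond between C3 and C1.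

The right side has one molecule, `C[C@@H:3]1[N:2](S(=O)(=O)c2ccccc2)[N:9]=[N:4][C@@H:1]1[N+](=O)[O-]`, a five-membered ring of three nitrogens and two carbons. Two bonds form: N2-C3 is new, joining the sulfonyl-bearing nitrogen to the methyl-bearing carbon, and N4-C1 is new, joining the end nitrogen to the nitro-bearing carbon. No link between atoms is gone on the product side. C3-C1 drops to a single bond, and N2-N9 drops to a single bond. The formal charges on N9 and N4 are absent from the ring as drawn. C3 and C1 are drawn as stereocentres in the product, each with one hydrogen.

The level is B3LYP-D3(BJ)/def2-SVP in the gas phase, for geometries and harmonic frequencies too; each reaction energy is the difference between the separate, relaxed molecules of the two sides: what the product side has, less what the reactant side has; in this class two molecules become one. The correction of this step is +3.9 kcal/mol: its reaction energy is -24.6 kcal/mol in electronic energy and -20.7 kcal/mol with zero-point energy. Every vibration keeps some energy even at absolute zero, its zero-point energy; where two molecules join, part of their translation and rotation turns into new vibrations, which add to the product side's zero-point energy. Taking every class together, over 22,029 computed steps in which two molecules become one, none larger than 28 non-hydrogen atoms, the corrections have their median at +4.5 kcal/mol; +3.4 kcal/mol to +5.6 kcal/mol holds four in five; where no class is known, add 4.5 kcal/mol to the electronic reaction energy and keep a margin of 1.1 kcal/mol. That margin comes from the classes counted, most of them cycloadditions, and holds less often outside them. Among 636 counted steps of this class the median correction is +4.0 kcal/mol; +3.6 kcal/mol to +4.5 kcal/mol holds four in five; this step's own correction lies inside that range. The finer rule puts the reaction energy with zero-point energy of a further step of the class at its electronic reaction energy plus 4.0 kcal/mol, margin 0.5 kcal/mol, as far as that range reaches from the median; such a margin covers the correction alone and says nothing of how accurate either reaction energy is. Worked on this step, the rule by the count of molecules gives -20.1 kcal/mol; computed: -20.7 kcal/mol; 0.6 kcal/mol apart, inside the count's margin of 1.1 kcal/mol. With the class known, -24.6 kcal/mol plus 4.0 kcal/mol comes to -20.6 kcal/mol, which leaves 0.1 kcal/mol to the computed -20.7 kcal/mol, inside the class's margin of 0.5 kcal/mol; the nearer estimate is the class's.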